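Two new bonds have to be made in `C[CH:6]=[N+:9]=[N-:8].C/[N:3]=[CH:1]/CC(F)(F)F>>C[C@@H:6]1[N:9]=[N:8][N:3](C)[C@H:1]1CC(F)(F)F`: C6-C1 and N8-N3. What has to give way? Nothing is broken outright: C6-N9 drops to a single bond, and C1-N3 drops to a single bond. Now read the partners off the drawing. C6 bears a methyl group and carries the chain of N9 and N8, with a formal plus on N9 and a formal minus on N8. N3 bears a methyl group, and C1 bears a methylene that leads to the trifluoromethyl group. Join the ends and you have a ring of five atoms, C6, N9, N8, N3 and C1, with no formal charge left anywhere.

As drawn, from left to right, this step is a 1,3-dipolar cycloaddition of a diazo compound to an imine.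

So how high is the climb? From which zero do you count it? And does the number stay put when you change the level of theory or the medium?

Fix the terms now: energies are given in electronic energy at ωB97M-V/def2-TZVP//B3LYP-D3(BJ)/def2-SVP in the gas phase, unless something else is named, and a barrier is counted from the separated molecules. In the calculation, the saddle point carries a barrier of 16.5 kcal/mol in electronic energy above the separated molecules at ωB97M-V/def2-TZVP//B3LYP-D3(BJ)/def2-SVP in the gas phase.

The two partners also form a complex at the reactant end of the path. What happens if you start your count from that minimum? The same saddle point then carries a barrier of 20.0 kcal/mol in electronic energy above the complex of the two partners at ωB97M-V/def2-TZVP//B3LYP-D3(BJ)/def2-SVP in the gas phase. How far apart do the two zeros lie on the level used for the geometries? There, counted from the complex of the two partners the barrier in electronic energy at B3LYP-D3(BJ)/def2-SVP in the gas phase is 5.5 kcal/mol higher than counted from the separated molecules. The depth of the complex is no sharp number here: in a double-zeta basis close partners borrow each other's basis functions, and that lowers both the complex and the transition state by a few kcal/mol against the separated molecules.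

Now go back to the separated molecules and swap the method alone. What does each method make of the same structures? Here, Keeping the structures of the saddle point and of the minima on both sides as B3LYP-D3(BJ)/def2-SVP gave them, the barrier in electronic energy above the separated molecules in the gas phase is 12.8 kcal/mol at B3LYP-D3(BJ)/def2-SVP, 19.0 kcal/mol at B3LYP/6-31G(d), 15.4 kcal/mol at M06-2X/6-311+G(d,p), 15.4 kcal/mol at ωB97X-D/def2-SVP and 16.5 kcal/mol at ωB97M-V/def2-TZVP. How large is each shift, step by step? Going from B3LYP-D3(BJ)/def2-SVP to B3LYP/6-31G(d)//B3LYP-D3(BJ)/def2-SVP, in electronic energy in the gas phase, raises the barrier, counted from the separated molecules, by 6.2 kcal/mol. Next, going from B3LYP-D3(BJ)/def2-SVP to M06-2X/6-311+G(d,p)//B3LYP-D3(BJ)/def2-SVP, in electronic energy in the gas phase, raises the barrier, counted from the separated molecules, by 2.6 kcal/mol. The third case is this one: going from B3LYP-D3(BJ)/def2-SVP to ωB97X-D/def2-SVP//B3LYP-D3(BJ)/def2-SVP, in electronic energy in the gas phase, raises the barrier, counted from the separated molecules, by 2.6 kcal/mol.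

Last come the solvent models. What do they do to the count? Going from the gas phase to a conductor-like polarizable continuum model of acetonitrile at B3LYP-D3(BJ)/def2-SVP, in electronic energy, moves the barrier, counted from the separated molecules, by 0.3 kcal/mol, which counts as about the same, and going from the gas phase to the SMD (solvation model based on density) continuum model of acetonitrile at B3LYP-D3(BJ)/def2-SVP, in electronic energy, moves the barrier, counted from the separated molecules, by 0.1 kcal/mol, which counts as about the same. For the other solvent, going from the gas phase to a conductor-like polarizable continuum model of toluene at B3LYP-D3(BJ)/def2-SVP, in electronic energy, moves the barrier, counted from the separated molecules, by 0.2 kcal/mol, which counts as about the same, and going from the gas phase to the SMD (solvation model based on density) continuum model of toluene at B3LYP-D3(BJ)/def2-SVP, in electronic energy, moves the barrier, counted from the separated molecules, by 0.3 kcal/mol, which counts as about the same.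

Where does the step lead you? The ring closure shows a -24.2 kcal/mol reaction energy in electronic energy between the minima at the two ends of the path at B3LYP-D3(BJ)/def2-SVP in the gas phase. The path ends with a -28.1 kcal/mol reaction energy in electronic energy between the minima at the two ends of the path at ωB97M-V/def2-TZVP//B3LYP-D3(BJ)/def2-SVP in the gas phase.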